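`CC[C@]1(C(=O)OC)C[C@H:7]2[CH:2]=[CH:4][C@@H:5]1[C:1](=O)[O:6]2>>O=[C:1]=[O:6].CC[C@]1(C(=O)OC)C[CH:7]=[CH:2][CH:4]=[CH:5]1`

`COC(=O)[C@]1(OC(C)=O)C[C@@H:7]2[CH:2]=[CH:4][C@H:5]1[C:1](=O)[O:6]2>>O=[C:1]=[O:6].COC(=O)[C@]1(OC(C)=O)C[CH:7]=[CH:2][CH:4]=[CH:5]1`

The two reactions shown share their class: either one, taken from left to right as drawn, is a retro-Diels-Alder loss of carbon dioxide from the bicyclic adduct of a 2-pyrone and an alkene.

Both reactions share one bicyclic skeleton and release one small molecule. In the ethyl member and in the acetoxy member alike, the left-hand side is a single molecule: a six-membered carbocycle spanned by a lactone bridge, with a methyl ester group on its quaternary carbon. The bridge joins C5 to C7 through C1 and O6, and the ring double bond lies between C2 and C4. The right-hand side of each reaction holds two molecules, carbon dioxide and a cyclohexadiene. C1 and O6 end up in the carbon dioxide. Two bonds are gone from the right-hand side: C5-C1 breaks, and C7-O6 breaks. In their place, C5-C4 rises to a double bond, C2-C7 rises to a double bond, and O6-C1 rises to a double bond, while C4-C2 drops to a single bond.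

The one changed group is the second substituent on the quaternary carbon: an ethyl group in the ethyl member, an acetoxy group, attached through its oxygen, in the acetoxy member. That carbon bears no label. It is bonded to C5 on both sides of each reaction, and a ring methylene separates it from C7. The changed group therefore stands one atom away from C5, and none of its own bonds changes.

What is compared throughout is the electronic reaction energy in the gas phase; a reaction energy is, for both members, the difference between the separate, relaxed molecules of the two sides, left-hand side subtracted from right-hand side; the four numbers rest on the structures optimised at B3LYP-D3(BJ)/def2-SVP; a difference of 1.0 kcal/mol or less is too close to call; above that, the lower reaction energy is the more negative or less positive one.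

At B3LYP-D3(BJ)/def2-SVP the ethyl member shows a reaction energy of -1.6 kcal/mol, the acetoxy member one of -2.0 kcal/mol; with a difference of 0.4 kcal/mol no lower member is named.

For the reaction energy at B3LYP-D3(BJ)/def2-TZVP the calculation returns -8.0 kcal/mol for the ethyl member and -9.5 kcal/mol for the acetoxy member; the two differ by 1.5 kcal/mol, with the acetoxy member the lower.

Subtracting the ethyl member's reaction energy from the acetoxy member's gives the energy of a formal exchange: the acetoxy member's reaction forwards, the ethyl member's backwards.

The step from B3LYP-D3(BJ)/def2-SVP to B3LYP-D3(BJ)/def2-TZVP changes the reaction energy of the ethyl member by -6.4 kcal/mol and that of the acetoxy member by -7.5 kcal/mol; that takes the difference from -0.4 kcal/mol to -1.5 kcal/mol: a change of 1.1 kcal/mol.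

Within the class (115 counted pairs from 117 reactions), the median shift of a reaction energy is 6.5 kcal/mol in size, the median change of a difference 0.2 kcal/mol; eight in ten differences change by 0.5 kcal/mol or less; 53 pairs can be ranked at B3LYP-D3(BJ)/def2-SVP, and at B3LYP-D3(BJ)/def2-TZVP the ranking is unchanged in 50, reversed in none and lost, as too close, in 3; this pair is one of the pairs counted for the class.

For one more pair from the class, carry the difference at B3LYP-D3(BJ)/def2-SVP over unchanged; eight times out of ten the difference at B3LYP-D3(BJ)/def2-TZVP lies within 0.5 kcal/mol of that; in 50 of the 53 ranked pairs the lower member stays the same; single reaction energies are shifted at least twice as much, 6.5 kcal/mol against 0.2 kcal/mol in the median; what is measured is the change of level, not the error of either level.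

For this pair the rule is off by 1.1 kcal/mol, a miss outside the 0.5 kcal/mol that covers eight pairs in ten; the call is too close at B3LYP-D3(BJ)/def2-SVP; at B3LYP-D3(BJ)/def2-TZVP the lower reaction energy belongs to the acetoxy member.

How often such an estimate holds was counted on some computed cases of the class; for further cases it may hold less often.

B3LYP-D3(BJ)/def2-TZVP puts the reaction energies too low: on the same geometries ωB97M-V/def2-TZVP gives -0.2 kcal/mol for the ethyl member and -1.3 kcal/mol for the acetoxy member.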